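In `C/[N+:1]([CH2-:5])=[CH:3]\C#N.CN(C)[CH:6]=[CH2:9]>>CN(C)[C@H:6]1[CH2:5][N:1](C)[C@H:3](C#N)[CH2:9]1` a cyano group sits on C3, a methyl group on N1 and a dimethylamino group on C6, while C5 and C9 are plain methylene ends. As drawn, from left to right, this step is a 1,3-dipolar cycloaddition of an azomethine ylide to an alkene.

The left-hand molecule has a chain of three reacting atoms, C5, N1 and C3. N1 stands between the two carbons, and it carries a formal plus charge along with its methyl group. C5 carries the formal minus charge and two hydrogens. C3 is joined to N1 by a double bond and carries one hydrogen beside the cyano group. The triple bond of the cyano group is the same on both sides of the drawing.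

The right-hand molecule is an alkene with C9 and C6 joined by a double bond. C6 holds one hydrogen and the nitrogen of the dimethylamino group. C9 holds two hydrogens and no other group. The two methyl groups on that nitrogen play no part in the bond changes as drawn.

Two bonds form between the molecules. C3-C9 forms between the cyano-bearing carbon and the unsubstituted end of the alkene. C5-C6 forms between the methylene end of the chain and the carbon with the dimethylamino group. C9-C6 drops to a single bond, and so does N1-C3.

What is new in the product is a five-membered ring of four carbons and one nitrogen. The formal charges are gone, and N1 is a neutral ring nitrogen with its methyl group. C3 now bears the cyano group and one hydrogen, C6 bears the dimethylamino group and one hydrogen, and C9 stands between them as a ring methylene. As drawn, C3 and C6 are both stereocentres.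

The geometries come from B3LYP-D3(BJ)/def2-SVP; the barriers, electronic energies in the gas phase, count from the separated molecules. At B3LYP-D3(BJ)/def2-SVP this step's barrier is 4.9 kcal/mol, at ωB97M-V/def2-TZVP 8.1 kcal/mol: a move by +3.2 kcal/mol. The 61 steps of its class computed alike show +3.5 kcal/mol in the median for that change, eight of ten between +2.9 kcal/mol and +4.7 kcal/mol: this step lies inside that span. In eight of ten or more of these steps the class's median, added to the barrier at B3LYP-D3(BJ)/def2-SVP, gave the barrier at ωB97M-V/def2-TZVP to within 1.2 kcal/mol: on a next step of the class computed alike allow for that much. For this step too the sum came within the allowance: 8.4 kcal/mol, 0.3 kcal/mol from its barrier at ωB97M-V/def2-TZVP; without the median added the miss is 3.2 kcal/mol; this step is one of the 61 steps counted.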